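The forecaster thought of the sulfur on seeing `O=[N+]([O-])c1ccc([S-:1])cc1.Fc1ccc([CH2:6][Br:2])cc1>>O=[N+]([O-])c1ccc([S:1][CH2:6]c2ccc(F)cc2)cc1.[Br-:2]`, and it reasoned that an anionic sulfur would be large and polarizable and well suited to attacking a benzylic carbon.

The step drawn here, read from left to right, is a bimolecular nucleophilic substitution of an alkyl halide by an anion. Partner A is `O=[N+]([O-])c1ccc([S-:1])cc1`, which bears S1, and partner B is `Fc1ccc([CH2:6][Br:2])cc1`, which bears Br2 and C6.

Read straight off the drawing, S1 carries the negative charge and stands on a benzene ring, with a nitro group on the ring atom across from it. C6 is a methylene carbon that joins Br2 to a second benzene ring, and that ring has a fluorine across from C6. S1-C6 forms and C6-Br2 breaks. On the right-hand side bromine stands alone as bromide, and the two rings are linked through S1 and C6. A chemist wants three things from this drawing: how high the climb is, how long the two bonds are at the top, and whether the top sits in the middle of the path.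

The forecaster reasoned that the nitro group would spread the charge and make S1 a somewhat weaker attacker. It expected the sulfur to remain a good one all the same. The forecaster expected bromide to be a good leaving group. It thought the ring next to C6 would help carry the partial bonds at the transition state. The forecaster assumed that the fluorine should matter little to the barrier. It reasoned that the surrounding medium would hold the anion only weakly, and that the barrier from the complex of the two partners should stay in check on that account.

The forecaster reasoned that sulfur would form a long bond, so S1-C6 should still be long at the transition state. It expected C6-Br2 to stretch only moderately. It concluded that both bond changes would be partial and similar in degree, so it pictured a central transition state.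

Now to the calculation. What follows is enthalpy at ωB97M-V/def2-TZVP on geometries from B3LYP-D3(BJ)/ma-def2-SVP (with p functions on hydrogen) in a conductor-like polarizable continuum model of acetonitrile, with each barrier counted from the complex of the two partners, wherever nothing else is named; the geometries were optimised in that medium too. The path has a single stage. A first figure for the climb is a 3.5 kcal/mol barrier at B3LYP-D3(BJ)/ma-def2-SVP (with p functions on hydrogen) in a conductor-like polarizable continuum model of acetonitrile, in electronic energy, above the separated molecules. Next comes a 16.0 kcal/mol barrier at ωB97M-V/def2-TZVP//B3LYP-D3(BJ)/ma-def2-SVP (with p functions on hydrogen) in a conductor-like polarizable continuum model of acetonitrile, in enthalpy, above the complex of the two partners. The blind forecast of 11.0 kcal/mol for the barrier in enthalpy above the complex of the two partners at ωB97M-V/def2-TZVP//B3LYP-D3(BJ)/ma-def2-SVP (with p functions on hydrogen) in a conductor-like polarizable continuum model of acetonitrile turned out 5.0 kcal/mol too low.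

Seen end to end, the step has a reaction energy of -21.8 kcal/mol at ωB97M-V/def2-TZVP//B3LYP-D3(BJ)/ma-def2-SVP (with p functions on hydrogen) in a conductor-like polarizable continuum model of acetonitrile, in enthalpy, between the minima at the two ends of the path. The cost of reaching the top can be split between the two molecules. The electronic distortion energy of partner B at B3LYP-D3(BJ)/ma-def2-SVP (with p functions on hydrogen) in a conductor-like polarizable continuum model of acetonitrile, 10.3 kcal/mol, is larger than that of partner A, 0.1 kcal/mol. Alongside these stands an electronic interaction energy of -6.8 kcal/mol between the two distorted partners at the transition state at B3LYP-D3(BJ)/ma-def2-SVP (with p functions on hydrogen) in a conductor-like polarizable continuum model of acetonitrile.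

Now the two bonds at the top of the climb, the new one to begin with. The path gives S1-C6 measuring 1.84 Å at the product end of the path and S1-C6 measuring 2.74 Å at the transition state. The forecast of 2.50 Å for S1-C6 turned out 0.24 Å too short. The bond to bromine is next. It appears as C6-Br2 measuring 2.02 Å at the reactant end of the path and C6-Br2 measuring 2.46 Å at the transition state. The forecast of 2.35 Å for C6-Br2 turned out 0.11 Å too short, which counts as a hit.

The last question is where the top sits on the path. By bond order is meant the Wiberg bond order in the IAO basis, by charge the IAO charge, at B3LYP-D3(BJ)/ma-def2-SVP (with p functions on hydrogen). Charge comes up at once: partner A has given up 0.25 e of charge at the transition state, and partner B has taken up 0.25 e of charge at the transition state. Then the bonds themselves. The optimised structure has a bond order of 0.26 for S1-C6 at the transition state and a bond order of 0.48 for C6-Br2. S1-C6 has made 27% of its change in bond order, and C6-Br2 has made 48% of its change in bond order. The two forming and breaking bonds have made 37% of their change in bond order on average. At the transition state, C6-Br2 is further along than S1-C6. The two bond changes are less similar in degree than the forecaster expected. The blind forecast that the transition state would be central does not hold: this is an early transition state.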